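`N#C[C:7]1(C#N)[CH2:3][N:5]1c1ccc(-c2ccccc2Cl)cc1`

Reading the drawing: C7 carries two cyano groups and no hydrogen, and both groups are attached to it directly. Its neighbour C3 is a plain methylene, with two hydrogens and no other group on it. N5 has no hydrogen either. Its third bond goes to an aryl group: a phenyl ring with a second phenyl ring at the para position, and on that second ring a chlorine on the carbon next to the one that links the two rings.

The step to work through is `N#C[C:7]1(C#N)[CH2:3][N:5]1c1ccc(-c2ccccc2Cl)cc1>>N#C[C-:7](C#N)[N+:5](c1ccc(-c2ccccc2Cl)cc1)=[CH2:3]`.

Left of the arrow stands one neutral molecule, with a three-membered ring made of two carbons and one nitrogen. Right of the arrow stands one molecule again, open-chain now, with nothing lost and nothing picked up on the way. The atoms to keep an eye on are the three ring atoms. C7-C3 breaks, and that one cut opens the ring. No atom gets a new partner. N5-C3 rises to a double bond, which leaves C3 as a methylene end on N5. N5 now bears a formal positive charge, and C7 a formal negative charge.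

The numbers of 49 reactions of our own computing, each, as drawn, a ring opening of an aziridine to an azomethine ylide, stand together on a card (a summary in numbers, counted over reactions of one class) of this reaction's class; all of them start from an aziridine-2,2-dicarbonitrile with an aryl or hetaryl group on nitrogen. All energies here are electronic, at ωB97M-V/def2-TZVP//B3LYP-D3(BJ)/def2-SVP in the gas phase, and a barrier is measured from the minimum at the reactant end of the path. From 32.1 kcal/mol to 33.5 kcal/mol run the middle eight tenths of the card's barriers; the median of all is 32.6 kcal/mol. As an estimate for a member left out, the median of the others has a mean absolute error of 0.6 kcal/mol; for 98% of the members it lies within two kcal/mol. The other members' median gives this reaction 32.6 kcal/mol. The barrier that the calculation finds for this reaction is 32.5 kcal/mol. This reaction's barrier falls inside the span of eight of ten of the card's barriers. The estimate missed by 0.1 kcal/mol, too high; that is smaller than the card's mean error of 0.6 kcal/mol. At the saddle point, for C7-C3 the card's middle eight tenths run from 2.00 Å to 2.02 Å, the card's estimate is 2.01 Å, the calculated length 2.00 Å.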